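`C[C:9]([O:3][C@@H:7](OC(F)(F)F)[CH:1]=[CH2:8])=[CH2:4]>>C[C:9](=[O:3])[CH2:4][CH2:8]/[CH:1]=[CH:7]/OC(F)(F)F`

Of the atoms in the reacting chain, is it the ether oxygen between the isopropenyl group and the allylic carbon whose charge changes most on the way to the transition state?

As drawn, the reactant is an allyl vinyl ether: an isopropenyl group and a vinyl-bearing carbon share one oxygen, and that same carbon also holds a trifluoromethoxy group. The product is a methyl ketone with an enol ether at the other end of the chain. C4-C8 forms and O3-C7 breaks, and the reacting atoms form a ring of six atoms, a boat, at the transition state.

Reactant end of the path, transition state, product end: in that order, the labelled atoms' IAO charges, at B3LYP-D3(BJ)/def2-SVP, in e: C4 -0.40, -0.34, -0.29; C9 0.22, 0.29, 0.39; O3 -0.33, -0.46, -0.40; C7 0.27, 0.19, 0.03; C1 -0.16, -0.22, -0.19; C8 -0.26, -0.22, -0.23. O3 is the ether oxygen of the reactant and the carbonyl oxygen of the product, bonded to C9 throughout, and on the way to the transition state O3 has become more negative by 0.13 e: the largest such shift among the labelled atoms. Of the whole shift in charge on the labelled atoms about half lies before the transition state.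

Once more in the order reactant end of the path, transition state, product end, the bonds that change have these Wiberg orders (IAO basis, at B3LYP-D3(BJ)/def2-SVP): C4-C8 0.00, 0.28, 1.00; O3-C7 0.95, 0.39, 0.01; C9-O3 1.03, 1.36, 1.87; C7-C1 1.00, 1.33, 1.87; C4-C9 1.83, 1.50, 0.98; C1-C8 1.96, 1.56, 1.03. O3-C7 ties the ether oxygen to the carbon that holds the trifluoromethoxy group, and C4-C8 joins the two terminal methylene carbons; of the bonds that form or break, O3-C7, which breaks, has come furthest at the transition state, 59% of its change in bond order, and C4-C8, which forms, least, 28%. Over the bonds that form or break (C4-C8 and O3-C7), and not over those that only change their order, the synchronicity at the transition state comes to 0.65; at 1 all of them would have gone through the same share of their change in bond order. The Wiberg orders of an atom's own changing bonds, summed at the reactant end of the path, then at the transition state, then at the product end: O3 (O3-C7 and C9-O3): 1.98, 1.75, 1.88, with its lowest value at the transition state. For this rearrangement of the allyl vinyl ether the calculation gives a 37.6 kcal/mol barrier in electronic energy above the reactant at its lowest located minimum at ωB97M-V/def2-TZVP//B3LYP-D3(BJ)/def2-SVP in the gas phase.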